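`CC(=O)/[CH:9]=[CH:8]/[CH2:6][Si:4](F)(F)F`

A: C6 is a methylene carbon that bears Si4, and Si4 carries three fluorines. C6 is bonded to C8, C8 is double-bonded to C9, and C9 carries an acetyl group. The whole step as drawn: `CC(=O)/[CH:9]=[CH:8]/[CH2:6][Si:4](F)(F)F>>CC(=O)[C@@H:9]([CH:8]=[CH2:6])[Si:4](F)(F)F`.

B: As drawn, from left to right, this step is a 1,3-silyl shift of an allylsilane. Which bonds does the drawing ask to change?

A: Si4-C9 forms and Si4-C6 breaks. C6-C8 rises to a double bond, and C8-C9 drops to a single bond. In the product, C9 carries Si4, the acetyl group, a vinyl group and one hydrogen, and Si4 keeps its three fluorines.

B: So silicon travels between the two ends of a three-carbon unit, and those ends differ: C9 bears the acetyl group, while C6 bears hydrogens beside its bonds to Si4 and C8. How long are the two silicon-carbon bonds at the saddle point?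

A: The two ends of the path give the scale, Si4-C6 at 1.85 Å at the reactant end of the path and Si4-C9 at 1.86 Å at the product end of the path. The optimised saddle point, in which the acetyl carbonyl group is s-cis to the C8-C9 bond, has Si4-C9 at 2.21 Å and Si4-C6 at 2.19 Å at the transition state.

B: How far has each bond come in electronic terms?

A: By bond order is meant the Wiberg bond order in the IAO basis, by charge the IAO charge, at B3LYP-D3(BJ)/def2-SVP. The saddle point carries an Si4-C9 bond order of 0.31 at the transition state and an Si4-C6 bond order of 0.33. Si4-C9 stands at 37% of its change in bond order, and Si4-C6 stands at 62% of its change in bond order. At the transition state, Si4-C6 is further along than Si4-C9.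

B: Where does that place it between reactant and product?

A: The saddle point is central, and on average the two forming and breaking bonds stand at 49% of their change in bond order at the transition state. The structure has a synchronicity of 0.75 at the transition state. Along the path the bonds change in one stage.

B: And the carbon chain that silicon travels along?

A: The same structure has a C6-C8 bond order of 1.34 at the transition state and a C8-C9 bond order of 1.23.

B: What charge do the atoms at the reacting centre carry?

A: Si4 carries 1.78 e on Si4 at the reactant end of the path and 1.79 e on Si4 at the transition state. C6 carries -0.58 e on C6 at the reactant end of the path and -0.42 e on C6 at the transition state. C9 carries -0.21 e on C9 at the reactant end of the path and -0.37 e on C9 at the transition state.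

B: How high is the climb?

A: The setting, unless another is named: free energy (low modes after Grimme, 1 atm), ωB97M-V/def2-TZVP//B3LYP-D3(BJ)/def2-SVP, the gas phase, with a barrier measured from the minimum at the reactant end of the path. Across the functionals, one set of structures, the saddle point and the minima on both sides as optimised at B3LYP-D3(BJ)/def2-SVP, gives a barrier in free energy (low modes after Grimme, 1 atm) above the minimum at the reactant end of the path in the gas phase of 42.4 kcal/mol at B3LYP-D3(BJ)/def2-SVP, 41.0 kcal/mol at M06-2X/6-31G(d), 40.7 kcal/mol at PBE0-D3(BJ)/def2-TZVP, 44.8 kcal/mol at ωB97X-D/6-311+G(d,p) and 42.9 kcal/mol at ωB97M-V/def2-TZVP.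

B: Does a solvent continuum move it?

A: At B3LYP-D3(BJ)/def2-SVP, in electronic energy, the SMD (solvation model based on density) continuum model of acetonitrile in place of the gas phase moves the barrier, counted from the reactant at its lowest located minimum, by 0.2 kcal/mol: the two values count as about the same.

B: Where does the step end?

A: The step closes with a reaction energy of 4.5 kcal/mol between the minima at the two ends of the path, in free energy (low modes after Grimme, 1 atm) at ωB97M-V/def2-TZVP//B3LYP-D3(BJ)/def2-SVP in the gas phase.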